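`C1C[C:1]([CH:7]=[CH2:3])=[CH:4]C1.COC[CH:9]=[S:6]`

The one change lies in the group on C9: the partner `COC[CH:9]=[S:6]` carries methoxymethyl there, the partner `c1coc([CH:9]=[S:6])n1` carries oxazol-2-yl. Each meets the same diene, `C1C[C:1]([CH:7]=[CH2:3])=[CH:4]C1`, and the methoxymethyl case reads `C1C[C:1]([CH:7]=[CH2:3])=[CH:4]C1.COC[CH:9]=[S:6]>>COC[C@@H:9]1[C@@H:4]2CCC[C:1]2=[CH:7][CH2:3][S:6]1`. Two bonds form, C4-C9 and C3-S6, and a ring of six atoms closes. C9-S6, C1-C4 and C3-C7 drop to single bonds, and C1-C7 rises to a double bond. The group stands directly on C9, an atom that gains a bond. What has to be known? How high is each barrier, and what separates the two? Does a group on C9 touch C4-C9 alone, or C3-S6 as well? Where does the charge go?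

Before any energy can be weighed, its terms have to be stated: here the level is ωB97M-V/def2-TZVP//B3LYP-D3(BJ)/def2-SVP in the gas phase, energies are told in electronic energy and a barrier is measured from the separated molecules, save where something else is named. On the barrier itself, the calculation finds that from the oxazol-2-yl member to the methoxymethyl member the barrier in electronic energy above the separated molecules at ωB97M-V/def2-TZVP//B3LYP-D3(BJ)/def2-SVP in the gas phase goes up by 3.0 kcal/mol, from 4.3 kcal/mol to 7.3 kcal/mol. A gap in energy says nothing yet about the structures behind it, and each transition state has to be looked at. The terms for that look need stating too: by bond order is meant the Wiberg bond order in the IAO basis, by charge the IAO charge, at B3LYP-D3(BJ)/def2-SVP. How far has each member come along its path? The transition state is early in both members.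

The bond at the changed carbon is the one to ask about next. How long is C4-C9 in each optimised structure? C4-C9 at the transition state of the oxazol-2-yl member, 2.38 Å, is longer than that bond at the transition state of the methoxymethyl member, 2.28 Å. And the new bond at the other end of the ring, C3-S6? C3-S6 at the transition state of the methoxymethyl member, 2.54 Å, is longer than that bond at the transition state of the oxazol-2-yl member, 2.33 Å.

Distances leave the charges open. The carbon that carries the group comes next: for C9, the charge on C9 at the transition state of the oxazol-2-yl member, -0.28 e, is more negative than that at the transition state of the methoxymethyl member, -0.23 e. Its partner in the new bond is C4, and here the charge on C4 at the transition state of the methoxymethyl member, -0.12 e, is more negative than that at the transition state of the oxazol-2-yl member, -0.09 e. What of the carbon at the other end, C3? In the calculation, the charge on C3 at the transition state of the oxazol-2-yl member, -0.25 e, and that at the transition state of the methoxymethyl member, -0.24 e, are about the same.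

Where does the step end? The reaction energy in electronic energy between the separate, relaxed molecules of the two sides at ωB97M-V/def2-TZVP//B3LYP-D3(BJ)/def2-SVP in the gas phase for the oxazol-2-yl member, -42.5 kcal/mol, and that for the methoxymethyl member, -43.1 kcal/mol, are about the same. A sceptic asks for a second reading of the barriers: the barrier in electronic energy above the separated molecules at B3LYP-D3(BJ)/def2-SVP in the gas phase for the methoxymethyl member, -0.1 kcal/mol, is higher than that for the oxazol-2-yl member, -1.5 kcal/mol.

S6 has yet to be looked at. On that atom, the charge on S6 at the transition state of the methoxymethyl member, -0.10 e, is more negative than that at the transition state of the oxazol-2-yl member, -0.01 e. Does the charge on S6 go along with the barrier here?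

In this pair the lower barrier in electronic energy above the separated molecules at ωB97M-V/def2-TZVP//B3LYP-D3(BJ)/def2-SVP in the gas phase goes with the less negative charge on S6 at the transition state.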